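`N#Cc1ccc([C:2]#[N+:8][CH-:7][C:3](C#N)=[CH2:4])cc1`

A benzene ring with a cyano group opposite its point of attachment sits on C2, a second cyano group sits on C3, and C4 is a methylene end: all of this can be read off the drawing, `N#Cc1ccc([C:2]#[N+:8][CH-:7][C:3](C#N)=[CH2:4])cc1>>N#Cc1ccc([C:2]2=[N:8][CH:7]=[C:3](C#N)[CH2:4]2)cc1`.

On the left, the five atoms C2, N8, C7, C3 and C4 make up an open chain. C2 is tied to N8 by a triple bond, and N8 bears a formal positive charge. C7 carries one hydrogen and a formal negative charge. C3 is tied to C4 by a double bond. The two ends of the chain are C2 and C4.

One bond forms as drawn: C2-C4. C3-C4 drops to a single bond, and C7-C3 rises to a double bond. C2-N8 is drawn triple on the left and double on the right, and the formal charges on N8 and C7 are absent on the right. The molecule on the right holds a new five-membered ring. C2 keeps its benzene ring, C3 keeps its cyano group, C7 keeps its hydrogen, and C4 has two hydrogens on both sides.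

As drawn, from left to right, this step is a 1,5-electrocyclisation of a C-vinyl nitrile ylide.

For the numbers, what follows is electronic energy at B3LYP-D3(BJ)/def2-SVP in the gas phase, with each barrier counted from the minimum at the reactant end of the path, wherever nothing else is named. Bond orders are Wiberg bond orders in the IAO basis.

The bond to watch is C2-C4, the one that closes the ring. How long is it on the climb, and what is its bond order there? 25% into the stretch of the path in which the bonds change, the electronic energy at B3LYP-D3(BJ)/def2-SVP in the gas phase stands at 10.6 kcal/mol above the minimum at the reactant end of the path; C2-C4 is 2.51 Å long (bond order 0.28).

Where does the transition state lie? 29% of the stretch of the path in which the bonds change lies before the transition state.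

How far has the bond change come at that saddle point? Judged by how far the bond change has come at the transition state, 24% (under 40% early, over 60% late), the transition state is early; the per cent of the stretch says where it lies on the way, which is another measure. Along the path the bonds change in one stage.

How high is the barrier at this transition state? The calculation gives a barrier of 10.7 kcal/mol in electronic energy above the minimum at the reactant end of the path at B3LYP-D3(BJ)/def2-SVP in the gas phase, and beside it stands a barrier of 8.7 kcal/mol in electronic energy above the minimum at the reactant end of the path at ωB97M-V/def2-TZVP//B3LYP-D3(BJ)/def2-SVP in the gas phase.

At which point of the stretch is C2-C4 half changed? C2-C4 is half changed at 48% of the stretch of the path in which the bonds change.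

And how do C2-C4 and the energy stand toward the close of that stretch? 97% into the stretch of the path in which the bonds change, the electronic energy at B3LYP-D3(BJ)/def2-SVP in the gas phase stands at 30.0 kcal/mol below the minimum at the reactant end of the path; C2-C4 is 1.67 Å long (bond order 0.96).

The point at 97% of that stretch is not the path's end: its energy stands 17.1 kcal/mol above the minimum at the product end of the path. The calculation finds a reaction energy that comes to -47.1 kcal/mol in electronic energy between the minima at the two ends of the path at B3LYP-D3(BJ)/def2-SVP in the gas phase. This step's reaction energy is better taken from ωB97M-V/def2-TZVP, which on the same geometries gives -54.2 kcal/mol.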